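`COC(OC)/C(C)=[C:2]1\[CH2:4][C:3](=O)[O:6]1`

Take two bonds, C4-C3 and O6-C2, and find them in `COC(OC)/C(C)=[C:2]1\[CH2:4][C:3](=O)[O:6]1>>COC(OC)C(C)=[C:2]=[CH2:4].O=[C:3]=[O:6]`. The step drawn here, read from left to right, is a loss of carbon dioxide from a 4-alkylidene beta-lactone to an allene.

What are you looking at on the left? One molecule, `COC(OC)/C(C)=[C:2]1\[CH2:4][C:3](=O)[O:6]1`, with a four-membered ring of C2, C4, C3 and O6. Which atoms carry what? C3 holds a carbonyl oxygen beside its ring bonds to C4 and O6, C4 is a methylene carbon with two hydrogens, and C2 has, outside the ring, a double bond to a carbon bearing a methyl group and a dimethoxymethyl group. And on the right? Two molecules: the allene `[CH2:4]=[C:2]=C(C)C(OC)OC` and carbon dioxide, `O=[C:3]=[O:6]`. Which bonds are gone? C4-C3 breaks and O6-C2 breaks. Which are new? No atoms pair up that were apart on the left: C4 and C2 were neighbours already, and C3 and O6 as well. C4-C2 rises to a double bond. C2 is now the central carbon of the allene, and C4 its methylene end. C3-O6 rises to a double bond. C3 now stands between two oxygens, O6 and the former carbonyl oxygen, each double-bonded to it.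

By reaction energy is meant the difference between the separate, relaxed molecules of the two sides; all energies are electronic energies in the gas phase; one set of geometries, optimised at B3LYP-D3(BJ)/def2-SVP, serves both levels. This step's reaction energy reads -0.6 kcal/mol at B3LYP/def2-SVP and 3.5 kcal/mol at B3LYP-D3(BJ)/def2-SVP: the reaction energy shifts by +4.1 kcal/mol; the two levels give the reaction energy opposite signs. For this class (60 counted steps), shifts run from +2.9 kcal/mol to +4.5 kcal/mol in eight cases of ten, with a median of +3.3 kcal/mol; this step, one of those counted, lies inside that span. For a further step of this class, its reaction energy at B3LYP/def2-SVP plus 3.3 kcal/mol stands for the one at B3LYP-D3(BJ)/def2-SVP, usually to within 1.2 kcal/mol, that span's farthest reach from its median; that margin is on the change of level alone. For this step the rule yields -0.6 kcal/mol plus 3.3 kcal/mol, that is 2.7 kcal/mol, against 3.5 kcal/mol at B3LYP-D3(BJ)/def2-SVP; the difference, 0.8 kcal/mol, is inside the margin.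

How often such an estimate holds was counted on some computed cases of the class; for further cases it may hold less often.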